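Five atoms make up the ring at the saddle point, the ring in which the bonds change, and they carry their labels in the reaction as drawn: `COC(=O)C[C:1]#[C:8][CH2:2][O:3][S@:9](C)=O>>COC(=O)C[C:1](=[C:8]=[CH2:2])[S@@:9](C)(=O)=[O:3]`. As drawn, from left to right, this step is a [2,3] rearrangement of a propargyl sulfinate to an allenyl sulfone.

Walk along the chain from the sulfur. In the reactant, S9 holds a methyl group and a doubly bonded oxygen, and a single bond ties it to O3. O3 stands on the methylene carbon C2, C2 stands on C8, and C8 is joined by a triple bond to C1, which carries the side chain with the methyl ester. Across the arrow, C1-S9 forms and C2-O3 breaks. C8-C2 rises to a double bond, O3-S9 rises to a double bond, and C1-C8 is drawn triple on the left and double on the right. On the right, the sulfur stands on C1 with two oxygens and its methyl group.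

The saddle point and the minima on both sides were optimised at B3LYP-D3(BJ)/def2-SVP, and every other level here is a single point on those geometries. A synthetic chemist who picks up this step has three plain questions. How high is the barrier? What does each of the other levels do to that number? And how do the two sides of the arrow compare in energy?

Unless something else is named, an energy here is an electronic energy at B3LYP-D3(BJ)/def2-SVP in the gas phase, and a barrier is counted from the reactant at its lowest located minimum.

Take the changes one level at a time, beginning with the same functional on a second basis set. Going from B3LYP-D3(BJ)/def2-SVP to B3LYP-D3(BJ)/6-31G(d)//B3LYP-D3(BJ)/def2-SVP, in electronic energy in the gas phase, lowers the barrier, counted from the reactant at its lowest located minimum, by 2.5 kcal/mol. Now return to the original basis set and change the functional. Going from B3LYP-D3(BJ)/def2-SVP to PBE0-D3(BJ)/def2-SVP//B3LYP-D3(BJ)/def2-SVP, in electronic energy in the gas phase, lowers the barrier, counted from the reactant at its lowest located minimum, by 3.8 kcal/mol. Two levels share the next basis set, each with a functional of its own. Going from B3LYP-D3(BJ)/def2-SVP to M06-2X/6-311+G(d,p)//B3LYP-D3(BJ)/def2-SVP, in electronic energy in the gas phase, raises the barrier, counted from the reactant at its lowest located minimum, by 2.3 kcal/mol, and going from B3LYP-D3(BJ)/def2-SVP to ωB97X-D/6-311+G(d,p)//B3LYP-D3(BJ)/def2-SVP, in electronic energy in the gas phase, moves the barrier, counted from the reactant at its lowest located minimum, by 0.8 kcal/mol, which counts as about the same. The last level brings a new functional and a new basis set. Going from B3LYP-D3(BJ)/def2-SVP to ωB97M-V/def2-TZVP//B3LYP-D3(BJ)/def2-SVP, in electronic energy in the gas phase, lowers the barrier, counted from the reactant at its lowest located minimum, by 5.8 kcal/mol.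

Now the barriers themselves, from the geometry's own level onward in the same order. The step starts out with a barrier of 33.1 kcal/mol in electronic energy above the reactant at its lowest located minimum at B3LYP-D3(BJ)/def2-SVP in the gas phase. The second basis set brings a barrier of 30.6 kcal/mol in electronic energy above the reactant at its lowest located minimum at B3LYP-D3(BJ)/6-31G(d)//B3LYP-D3(BJ)/def2-SVP in the gas phase. The change of functional gives a barrier of 29.3 kcal/mol in electronic energy above the reactant at its lowest located minimum at PBE0-D3(BJ)/def2-SVP//B3LYP-D3(BJ)/def2-SVP in the gas phase. Of the pair with the shared basis set, one shows a barrier of 35.4 kcal/mol in electronic energy above the reactant at its lowest located minimum at M06-2X/6-311+G(d,p)//B3LYP-D3(BJ)/def2-SVP in the gas phase. The other shows a barrier of 33.9 kcal/mol in electronic energy above the reactant at its lowest located minimum at ωB97X-D/6-311+G(d,p)//B3LYP-D3(BJ)/def2-SVP in the gas phase. The series closes with a barrier of 27.3 kcal/mol in electronic energy above the reactant at its lowest located minimum at ωB97M-V/def2-TZVP//B3LYP-D3(BJ)/def2-SVP in the gas phase.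

That leaves the two ends of the path, again in the same order of levels. The starting level shows a reaction energy of -1.4 kcal/mol in electronic energy between the separate, relaxed molecules of the two sides at B3LYP-D3(BJ)/def2-SVP in the gas phase. The second basis set brings a reaction energy of -6.1 kcal/mol in electronic energy between the separate, relaxed molecules of the two sides at B3LYP-D3(BJ)/6-31G(d)//B3LYP-D3(BJ)/def2-SVP in the gas phase. The change of functional gives a reaction energy of -4.7 kcal/mol in electronic energy between the separate, relaxed molecules of the two sides at PBE0-D3(BJ)/def2-SVP//B3LYP-D3(BJ)/def2-SVP in the gas phase. Of the pair with the shared basis set, one shows a reaction energy of -0.8 kcal/mol in electronic energy between the separate, relaxed molecules of the two sides at M06-2X/6-311+G(d,p)//B3LYP-D3(BJ)/def2-SVP in the gas phase. The other shows a reaction energy of -4.2 kcal/mol in electronic energy between the separate, relaxed molecules of the two sides at ωB97X-D/6-311+G(d,p)//B3LYP-D3(BJ)/def2-SVP in the gas phase. The series closes with a reaction energy of -14.0 kcal/mol in electronic energy between the separate, relaxed molecules of the two sides at ωB97M-V/def2-TZVP//B3LYP-D3(BJ)/def2-SVP in the gas phase.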